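For the step `Clc1cccc(/[CH:4]=[CH:2]\[CH2:5][O:3][C:6]#[N:8])c1>>Clc1cccc([C@H:4]([N:8]=[C:6]=[O:3])[CH:2]=[CH2:5])c1`, how high is the barrier, what are the lengths of N8-C4 and O3-C5 at the transition state, and where on the path does that transition state stand?

The forecaster reasoned from the structures alone that the isocyanate product should be far more stable than the cyanate reactant. As drawn, from left to right, this step is a [3,3]-sigmatropic rearrangement of an allylic cyanate or thiocyanate to an isocyanate or isothiocyanate.

The reactant carries a benzene ring with a chlorine at its meta position, and that ring sits on C4. C4 is double-bonded to C2, the double bond is drawn cis, and C2 is joined to the methylene carbon C5. C5 is bonded to O3, O3 to C6, and C6 is triply bonded to N8. Six atoms run in one chain from N8 through C6, O3, C5 and C2 to C4. The two ends of that chain meet: N8-C4 forms. At the middle of the chain, O3-C5 breaks in the same step. The reacting atoms form a ring of six atoms at the transition state. Along the carbon part, C2-C4 drops to a single bond and C5-C2 rises to a double bond. Along the other part, N8-C6 drops to a double bond and C6-O3 rises to a double bond. The product has C4 bearing the ring, N8 and a vinyl group whose methylene end is C5. The atoms N8, C6 and O3 remain joined as the isocyanate group.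

The forecaster concluded that the step should run strongly downhill. The forecaster reasoned that such a step should have its transition state on the reactant side. In the forecaster's view the transition state should be early. The forecaster expected N8-C4 to be still long at that point. The forecaster expected O3-C5 to be only somewhat stretched there. The forecaster judged that a step of this sort should be easy.

The calculation locates a transition state with a single imaginary frequency of 256i cm-1. Along the path the bonds change in one stage. For the energy of this transition state, here the level is ωB97M-V/def2-TZVP//B3LYP-D3(BJ)/def2-SVP in the gas phase, energies are told in free energy (low modes after Grimme, 1 atm) and a barrier is measured from the minimum at the reactant end of the path, save where something else is named. The step has to pass a barrier of 18.6 kcal/mol in free energy (low modes after Grimme, 1 atm) above the minimum at the reactant end of the path at ωB97M-V/def2-TZVP//B3LYP-D3(BJ)/def2-SVP in the gas phase. The blind forecast of 22.0 kcal/mol for the barrier in free energy (low modes after Grimme, 1 atm) above the minimum at the reactant end of the path at ωB97M-V/def2-TZVP//B3LYP-D3(BJ)/def2-SVP in the gas phase came out 3.4 kcal/mol too high. The step as a whole comes with a reaction energy that comes to -25.6 kcal/mol in free energy (low modes after Grimme, 1 atm) between the minima at the two ends of the path at ωB97M-V/def2-TZVP//B3LYP-D3(BJ)/def2-SVP in the gas phase.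

The geometry of the bond that breaks comes next. The starting structure has O3-C5 at 1.47 Å at the reactant end of the path. The optimised structure of the saddle has O3-C5 at 2.05 Å at the transition state. The forecast of 2.00 Å for O3-C5 came out 0.05 Å too short, which counts as a hit. On the side of the new bond, the same structure shows N8-C4 at 2.54 Å. The forecast of 2.25 Å for N8-C4 came out 0.29 Å too short. The finished bond appears as N8-C4 at 1.44 Å at the product end of the path.

By bond order is meant the Wiberg bond order in the IAO basis, by charge the IAO charge, at B3LYP-D3(BJ)/def2-SVP. The two reacting bonds carry a bond order of 0.14 for N8-C4 at the transition state and a bond order of 0.33 for O3-C5. Elsewhere in the ring stand a bond order of 1.51 for C6-O3 and a bond order of 1.42 for C5-C2. Beside them stand a bond order of 2.40 for N8-C6 and a bond order of 1.51 for C2-C4. The charge on the oxygen runs from O3 with a charge of -0.29 e at the reactant end of the path to O3 with a charge of -0.39 e at the transition state. The nitrogen runs from N8 with a charge of -0.32 e at the reactant end of the path to N8 with a charge of -0.42 e at the transition state.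

Progress along the path is the closing question. Measured against the two ends of the path, N8-C4 stands at 14% of its change in bond order, while O3-C5 stands at 61% of its change in bond order. As for the sequence, along the path O3-C5 changes before N8-C4. The step has a synchronicity of 0.38 at the transition state. For both bonds at once, the two forming and breaking bonds have made 38% of their change in bond order on average at the transition state. The blind forecast that the transition state would be early holds: this is an early transition state.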